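Notes to self on the cycloaddition of `Br/[CH:9]=[CH:3]/[CH:2]=[CH2:1]` with `N#CCOC(=O)[CH:8]=[CH2:6]`. Reading the drawn structures: the diene chain runs C1, C2, C3, C9, and the bromine sits on C9, the far end from the plain methylene C1. In the alkene partner C6 is the methylene end, and C8 bears the ester group, whose alkoxy part carries a cyano group. The product is `N#CCOC(=O)[C@@H:8]1[CH2:1][CH:2]=[CH:3][C@@H:9](Br)[CH2:6]1`, a cyclohexene as drawn.

Bond bookkeeping. C1-C8 forms and C9-C6 forms, so the ester-bearing carbon joins the unsubstituted diene end and the bromine-bearing carbon joins the methylene of the acrylate. C2-C3 rises to a double bond. C1-C2 drops to a single bond, C3-C9 drops to a single bond, C8-C6 drops to a single bond. At the saddle point the reacting atoms form a ring of six atoms, the diene is s-cis, and the approach is exo.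

The saddle point and the minima on both sides were optimised at B3LYP-D3(BJ)/def2-SVP in the gas phase; every other level named below is a single point on those structures. Convention for the energies in these notes: unless something else is named, an energy here is an electronic energy at B3LYP-D3(BJ)/def2-SVP in the gas phase, and a barrier is counted from the separated molecules.

Questions to keep open while reading. How high is the barrier at the geometry's own level? What does each of the other three levels give for it? How much energy does the reaction set free at each level? By how much does each barrier differ from the one at the geometry's own level?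

Barriers: keeping the structures of the saddle point and of the minima on both sides as B3LYP-D3(BJ)/def2-SVP gave them, the barrier in electronic energy above the separated molecules in the gas phase is 9.5 kcal/mol at B3LYP-D3(BJ)/def2-SVP, 19.4 kcal/mol at B3LYP/6-31G(d), 8.8 kcal/mol at B3LYP-D3(BJ)/6-31G(d) and 10.3 kcal/mol at PBE0-D3(BJ)/def2-TZVP.

Reaction energies get their own paragraph. At the geometry's own level the calculation finds a reaction energy in electronic energy between the separate, relaxed molecules of the two sides at B3LYP-D3(BJ)/def2-SVP in the gas phase that comes to -49.4 kcal/mol. Next in the same order of levels comes a reaction energy in electronic energy between the separate, relaxed molecules of the two sides at B3LYP/6-31G(d)//B3LYP-D3(BJ)/def2-SVP in the gas phase that comes to -40.8 kcal/mol. With the dispersion-corrected version on that basis set there is a reaction energy in electronic energy between the separate, relaxed molecules of the two sides at B3LYP-D3(BJ)/6-31G(d)//B3LYP-D3(BJ)/def2-SVP in the gas phase that comes to -49.7 kcal/mol. The fourth entry is a reaction energy in electronic energy between the separate, relaxed molecules of the two sides at PBE0-D3(BJ)/def2-TZVP//B3LYP-D3(BJ)/def2-SVP in the gas phase that comes to -52.9 kcal/mol.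

Now the shifts in the barrier, same order. In electronic energy in the gas phase, the change from B3LYP-D3(BJ)/def2-SVP to B3LYP/6-31G(d)//B3LYP-D3(BJ)/def2-SVP raises the barrier, counted from the separated molecules, by 9.9 kcal/mol. In electronic energy in the gas phase, the change from B3LYP-D3(BJ)/def2-SVP to B3LYP-D3(BJ)/6-31G(d)//B3LYP-D3(BJ)/def2-SVP moves the barrier, counted from the separated molecules, by 0.7 kcal/mol, which counts as about the same. In electronic energy in the gas phase, the change from B3LYP-D3(BJ)/def2-SVP to PBE0-D3(BJ)/def2-TZVP//B3LYP-D3(BJ)/def2-SVP moves the barrier, counted from the separated molecules, by 0.8 kcal/mol, which counts as about the same.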